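Both paths start from the same two molecules, `[CH:5]#[N+:8][CH2-:3]` and `CC(C)(C)O/[CH:4]=[CH:9]/C`. One is a chain of three heavy atoms: C5 carries one hydrogen and is triple-bonded to N8, which bears the positive formal charge, and N8 is joined to the methylene carbon C3, which bears the negative one. The other is an alkene: C4 carries the oxygen of the tert-butoxy group, C9 carries the methyl group, and a double bond joins the two. Both paths also share their outline. Each end of the chain takes up a new bond to one alkene carbon, C4-C9 drops to a single bond, and a five-membered ring with one nitrogen atom results.

The fork lies in which end of the chain goes to which alkene carbon. Path 2 is drawn as `[CH:5]#[N+:8][CH2-:3].CC(C)(C)O/[CH:4]=[CH:9]/C>>CC(C)(C)O[C@H:4]1[CH:5]=[N:8][CH2:3][C@@H:9]1C`: C5-C4 forms, and C3-C9 closes the ring. Its product is `C[C@H:9]1[CH2:3][N:8]=[CH:5][C@@H:4]1OC(C)(C)C`, in which C4, with its oxygen, is bonded to C5, the ring carbon doubly bonded to N8, while C9, with its methyl group, is bonded to C3. Path 1 is drawn as `[CH:5]#[N+:8][CH2-:3].CC(C)(C)O/[CH:4]=[CH:9]/C>>CC(C)(C)O[C@H:4]1[CH2:3][N:8]=[CH:5][C@@H:9]1C`: C5-C9 forms, and C3-C4 closes the ring. Its product is `C[C@H:9]1[CH:5]=[N:8][CH2:3][C@@H:4]1OC(C)(C)C`, in which the pairing is reversed: the oxygen-bearing C4 is bonded to the methylene carbon C3, and the methyl-bearing C9 is bonded to C5.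

Each new bond can be followed through its bond order, and bond orders are Wiberg bond orders in the IAO basis, at B3LYP-D3(BJ)/def2-SVP. The drawings alone leave several matters open. At each saddle point, how far have the two new bonds come, and does one run ahead of the other? How high is each barrier? Does the gap between the barriers single out a path? Do the two ring products differ in energy?

Take path 2 to begin with. C5-C4 has made 23% of its change in bond order at the transition state of path 2, and C3-C9 has made 31% of its change in bond order. Path 1 pairs the atoms the other way round. C5-C9 has made 27% of its change in bond order at the transition state of path 1, and C3-C4 has made 27% of its change in bond order.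

Next come the energies of these two saddle points. For all that is reported here, the setting, unless another is named: electronic energy, ωB97M-V/def2-TZVP//B3LYP-D3(BJ)/def2-SVP, the gas phase, with a barrier measured from the separated molecules. On the height of the two saddle points, the barrier in electronic energy above the separated molecules at ωB97M-V/def2-TZVP//B3LYP-D3(BJ)/def2-SVP in the gas phase on path 2, 10.4 kcal/mol, and that on path 1, 11.2 kcal/mol, are about the same. Put as a gap, the barrier in electronic energy above the separated molecules at ωB97M-V/def2-TZVP//B3LYP-D3(BJ)/def2-SVP in the gas phase of path 1 and that of path 2 lie 0.8 kcal/mol apart, which counts as about the same. For the verdict on the two paths, path 2 and path 1 lie too close to name a winner.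

What, then, sets the two transition states apart? One question is where each stands along its path. The transition state is early in both paths, and the mean share of their change in bond order that the two forming bonds have made at the transition state of path 2, 27%, and that at the transition state of path 1, 27%, are about the same. A second question is how evenly the two forming bonds share the change within each structure. The synchronicity at the transition state of path 2, 0.86, is smaller than that at the transition state of path 1, 0.99. Bond by bond, C5-C9 and C3-C4 are about equally far along at the transition state of path 1.

The two ring products remain to be compared as end points of the paths. Here the calculation places them side by side: the reaction energy in electronic energy between the separate, relaxed molecules of the two sides at ωB97M-V/def2-TZVP//B3LYP-D3(BJ)/def2-SVP in the gas phase on path 2, -73.5 kcal/mol, and that on path 1, -74.0 kcal/mol, are about the same. The pair of barriers can also be read at the level used for the geometries: the barrier in electronic energy above the separated molecules at B3LYP-D3(BJ)/def2-SVP in the gas phase on path 2, 7.8 kcal/mol, and that on path 1, 8.7 kcal/mol, are about the same.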